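We have on the board a chain of a primary amide, a ketone carbonyl next to it, then a methylene group that bears a primary amine. The whole step, with its labels, is `NC(=O)C(=O)[CH2:7][NH2:9]>>NC(=O)C(=O)[C-:7]=[NH2+:9].[H][H]`. As drawn, both hydrogens leave the methylene carbon and join each other: C7-H7a breaks, C7-H7b breaks, H7a-H7b forms. In the calculation the product end of the path is one complex in which the product molecules lie side by side.

The IAO charges on the named atoms, at B3LYP-D3(BJ)/def2-SVP, in e, each at the reactant end of the path, at the transition state and at the product end: N9 -0.53, -0.38, -0.29; C7 -0.17, -0.11, -0.04; H7a 0.15, 0.04, 0.02; H7b 0.15, 0.13, -0.03.

H7a is one of the two hydrogens on the methylene carbon between the ketone and the amine, and the largest shift toward negative charge among the named atoms on the way to the transition state is H7a's: 0.11 e. N9 is the amine nitrogen, bonded to that methylene carbon and drawn with a formal positive charge on the product side; among the named atoms N9 has become more positive by 0.15 e on the way to the transition state, more than any other. Of the whole shift in charge on the named atoms about half lies before the transition state.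

Bond by bond, the Wiberg order (IAO basis, at B3LYP-D3(BJ)/def2-SVP) at the reactant end of the path, the transition state, the product end: H7a-H7b 0.00, 0.52, 0.98; C7-H7a 0.94, 0.26, 0.00; C7-H7b 0.93, 0.43, 0.00; C7-N9 1.02, 1.44, 1.72.

The methylene carbon and its two hydrogens are the three atoms of the ring that we draw for the saddle point, with the amine nitrogen outside it. For the bonds of that methylene group the computed orders show that at the transition state C7-H7a, which breaks, has gone through 72% of its change in bond order, the most among the bonds that form or break, and H7a-H7b, which forms, through 53%, the least. Reactant end of the path, transition state, product end: in that order, the sum of the Wiberg orders of the changing bonds that end at one atom: H7a (H7a-H7b and C7-H7a): 0.94, 0.78, 0.98, the transition state's the lowest of the three.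

For the loss of dihydrogen from C7 we get from the calculation a barrier in electronic energy above the minimum at the reactant end of the path at ωB97M-V/def2-TZVP//B3LYP-D3(BJ)/def2-SVP in the gas phase that comes to 77.6 kcal/mol.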